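`CO[C:6](=[O:7])[N-:1][N+:2]#[C:9]c1ccc(C(F)(F)F)cc1>>CO[c:6]1[o:7][c:9](-c2ccc(C(F)(F)F)cc2)[n:2][n:1]1`

`CO[C:6](=[O:7])[N-:1][N+:2]#[C:9]c1ccc(F)cc1>>CO[c:6]1[o:7][c:9](-c2ccc(F)cc2)[n:2][n:1]1`

The pair shown is made of two reactions of a single class: from left to right as drawn, a ring closure of an N-acyl nitrile imine to a 1,3,4-oxadiazole each time.

In the 4-(trifluoromethyl)phenyl member and the 4-fluorophenyl member alike, the same chain of atoms reacts: a methoxy group stands on C6, C6 carries O7 and N1, N1 is joined to N2, and N2 is joined to C9. The left-hand side of each reaction is this open-chain nitrile imine, with a formal negative charge on N1 and a formal positive charge on N2. The right-hand side is a neutral oxadiazole, a five-membered ring of two carbons, two nitrogens and one oxygen. The new bond on the right-hand side is C9-O7, and it closes the ring through C6, O7, C9, N2 and N1. No connection between two atoms of the left-hand side is missing on the right-hand side. C6-O7, a double bond on the left-hand side, drops to a single bond. N1-C6 rises to a double bond. C9-N2, a triple bond on the left-hand side, stands as a double bond in the ring. The two formal charges are gone. The one group changed is the aryl group on C9: 4-(trifluoromethyl)phenyl in the one member, 4-fluorophenyl in the other. On both sides of each reaction this group is bonded directly to C9, an atom whose bonds change. The trifluoromethyl group of the one member and the fluorine atom of the other stand further off, para to that bond on the phenyl ring.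

A difference of 1.0 kcal/mol or less is too close to call; above that, the lower reaction energy is the more negative or less positive one; structures are not part of the comparison: reactants and products are those optimised at B3LYP-D3(BJ)/def2-SVP for both levels; what is compared throughout is the electronic reaction energy in the gas phase; a reaction energy is, for both members, the difference between the reactant and the product, each at its lowest located minimum, left-hand side subtracted from right-hand side.

The 4-(trifluoromethyl)phenyl member's reaction energy at M06-2X/def2-TZVP amounts to -31.5 kcal/mol, the 4-fluorophenyl member's to -28.0 kcal/mol: the 4-(trifluoromethyl)phenyl member is lower in reaction energy by 3.5 kcal/mol.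

The 4-(trifluoromethyl)phenyl member has a reaction energy of -34.9 kcal/mol at ωB97M-V/def2-TZVP, the 4-fluorophenyl member one of -31.2 kcal/mol: a difference of 3.7 kcal/mol, and the 4-(trifluoromethyl)phenyl member lies lower.

Run the 4-fluorophenyl member's reaction forwards and the 4-(trifluoromethyl)phenyl member's backwards, on paper: the energy of that exchange is the 4-fluorophenyl member's reaction energy less the 4-(trifluoromethyl)phenyl member's.

On going from M06-2X/def2-TZVP to ωB97M-V/def2-TZVP the reaction energy of the 4-(trifluoromethyl)phenyl member shifts by -3.4 kcal/mol, the one of the 4-fluorophenyl member by -3.2 kcal/mol; the difference between the two changes by 0.2 kcal/mol, from +3.5 kcal/mol to +3.7 kcal/mol.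

The count for this class covers 56 pairs built from 53 reactions: this change of level shifts a reaction energy by 3.4 kcal/mol and the difference within a pair by 0.1 kcal/mol, median sizes; in eight pairs out of ten the difference changes by at most 0.3 kcal/mol; a lower member can be named at M06-2X/def2-TZVP in 33 pairs: at ωB97M-V/def2-TZVP the same member is lower in 33, the other in none, and the call is too close in none; that count includes this pair.

For a pair of the class that was not counted, estimate the difference at ωB97M-V/def2-TZVP by the one at M06-2X/def2-TZVP; eight times out of ten the two lie within 0.3 kcal/mol; the lower member stays the lower in 33 of 33 pairs that can be ranked; single reaction energies are shifted at least twice as much, 3.4 kcal/mol against 0.1 kcal/mol in the median; the counts compare one setting with the other and give no verdict on either level.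

This pair's own difference changes by 0.2 kcal/mol between the two settings, within the rule's 0.3 kcal/mol; and the 4-(trifluoromethyl)phenyl member keeps the lower reaction energy from M06-2X/def2-TZVP to ωB97M-V/def2-TZVP.

How often such an estimate holds was counted on some computed cases of the class; for further cases it may hold less often.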